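Exam question: for the step `c1cc([C:8]2=[CH:2][C@@H:9]([B:4]3OCCO3)[CH:5]=[CH:6]2)ccn1>>c1cc([C:8]2=[CH:6][C@H:5]([B:4]3OCCO3)[CH:9]=[CH:2]2)ccn1`, how high is the barrier, how long are the two bonds to boron at the transition state, and where on the path does that transition state stand?

A forecaster working blind could see the two structures, the bonds that change, the level, the medium and what was asked; it could see no number of the calculation. As drawn, from left to right, this step is a [1,5]-sigmatropic shift of a boryl group around a cyclopentadiene ring. The two sides of this step are mirror images of one molecule, which a drawing without stereo marks does not show: the step is degenerate.

The structures can be read first. The reactant has a five-membered carbon ring bearing a pyridyl group, and its boron sits in a second five-membered ring with two oxygen atoms. On the left, B4 is bonded to C9, the one saturated carbon of the carbon ring, and C9 is bonded to C2 and C5. C8 bears the pyridyl group and is double-bonded to C2, while C5 is double-bonded to C6. On the right, B4 is bonded to C5. B4-C9 breaks and B4-C5 forms in the same step. C8-C2 and C5-C6 drop to single bonds, and C9-C2 and C6-C8 rise to double bonds.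

The forecaster reasoned that reactant and product were the same compound, so the transition state should stand at the centre of the path. The forecaster pictured the boron bridging C9 and C5 symmetrically. Both partial bonds to boron should be stretched equally beyond a normal covalent bond. The forecaster argued that moving the boron would cost a full covalent bond while only partial bonding was in place, so it expected a barrier above those of simple conformational changes but below homolytic cleavage.

Now the calculation. The saddle point of this path has a single imaginary frequency of 386i cm-1, and the path has a single stage. For the bond that breaks, the optimised structures give a B4-C9 distance of 1.58 Å at the reactant end of the path and a B4-C9 distance of 1.78 Å at the transition state. The forecast of 2.05 Å for B4-C9 proved 0.27 Å too long. On the side of the bond that forms, the geometry shows a B4-C5 distance of 1.58 Å at the product end of the path and a B4-C5 distance of 1.76 Å at the transition state. The forecast of 2.05 Å for B4-C5 proved 0.29 Å too long.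

Next comes the electronic structure of the saddle point, where by bond order is meant the Wiberg bond order in the IAO basis, by charge the IAO charge, at B3LYP-D3(BJ)/def2-SVP. The two bonds to boron carry a bond order of 0.52 for B4-C5 at the transition state and a bond order of 0.50 for B4-C9. In the carbon ring, the two bonds that end up double stand at a bond order of 1.32 for C9-C2 and a bond order of 1.40 for C6-C8. The two that end up single stand at a bond order of 1.30 for C5-C6 and a bond order of 1.39 for C8-C2. The boron atom has a charge of 0.50 e on B4 at the reactant end of the path and a charge of 0.50 e on B4 at the transition state. The carbon that gives up boron has a charge of -0.26 e on C9 at the reactant end of the path and a charge of -0.20 e on C9 at the transition state, and the carbon that receives it has a charge of -0.13 e on C5 at the reactant end of the path and a charge of -0.20 e on C5 at the transition state.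

How far has the step come at the saddle point? B4-C5 has covered 55% of the way to its product bond order, and B4-C9 has covered 47% of the way to its product bond order. In the motion across the saddle, B4-C5 makes up 48% of the stretching of the two forming and breaking bonds in the imaginary mode, and B4-C9 makes up 52% of the stretching of the two forming and breaking bonds in the imaginary mode. The two forming and breaking bonds have made 51% of their change in bond order on average at the transition state, and the step has a synchronicity of 0.92 at the transition state. The blind forecast that the transition state would be central holds: this is a central transition state.

Energies remain. Unless something else is named, an energy here is an electronic energy at ωB97M-V/def2-TZVP on geometries from B3LYP-D3(BJ)/def2-SVP in the gas phase and a barrier is counted from the reactant at its lowest located minimum. Between the two ends of the path the calculation places a reaction energy of 0.0 kcal/mol at ωB97M-V/def2-TZVP//B3LYP-D3(BJ)/def2-SVP in the gas phase, in electronic energy, between the reactant and the product, each at its lowest located minimum. On the question of the medium, going from the gas phase to the SMD (solvation model based on density) continuum model of acetonitrile at B3LYP-D3(BJ)/def2-SVP, in electronic energy, moves the barrier, counted from the reactant at its lowest located minimum, by 0.2 kcal/mol: the two values count as about the same. For the second solvent, going from the gas phase to the SMD (solvation model based on density) continuum model of toluene at B3LYP-D3(BJ)/def2-SVP, in electronic energy, moves the barrier, counted from the reactant at its lowest located minimum, by 0.2 kcal/mol: the two values count as about the same. As for the height of the saddle point itself, keeping the structures of the saddle point and of the minima on both sides as B3LYP-D3(BJ)/def2-SVP gave them, the barrier in electronic energy above the reactant at its lowest located minimum in the gas phase is 13.3 kcal/mol at B3LYP-D3(BJ)/def2-SVP, 14.0 kcal/mol at B3LYP-D3(BJ)/6-31G(d), 10.0 kcal/mol at PBE0-D3(BJ)/def2-SVP, 12.7 kcal/mol at ωB97X-D/def2-SVP and 13.4 kcal/mol at ωB97M-V/def2-TZVP. The blind forecast of 24.0 kcal/mol for the barrier in electronic energy above the reactant at its lowest located minimum at ωB97M-V/def2-TZVP//B3LYP-D3(BJ)/def2-SVP in the gas phase proved 10.6 kcal/mol too high.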